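I make molecules, so I read a result like this from the drawing outward. At the reactant end of the path there are two separate molecules, and no bond has started to change. The reaction as drawn is `Fc1ccc([N:2]=[N+:1]=[N-:9])cc1.O=[N+]([O-])c1ccc([N:3]=[C:7]=O)cc1>>O=[N+]([O-])c1ccc(-[n:3]2[n:9][n:1][n:2](-c3ccc(F)cc3)[c:7]2=O)cc1`.

As drawn, from left to right, this step is a 1,3-dipolar cycloaddition of an organic azide to an isocyanate.

On the left is the azide, a chain of three nitrogens. N2 carries the fluorophenyl ring, N1 stands in the middle with the formal positive charge, and N9 is the free end with the formal negative charge. Next to it is the isocyanate. N3 carries the nitrophenyl ring and is double-bonded to C7, and C7 is double-bonded to oxygen. On the right there is one molecule with a ring of five atoms: N3, N9, N1, N2 and C7. Each aryl ring is still on its nitrogen, C7 still carries its oxygen, and no atom has been lost. The whole job is joining the two ends of the azide to the nitrogen and the carbon of the isocyanate. Two new bonds have to form, N2-C7 and N9-N3. C7-N3 drops to a single bond. The old azide chain, N2-N1 and N1-N9, ends up inside the ring. The drawing tells me which atoms have to meet; distances and energies along the way come from the calculation.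

The setting, unless another is named: electronic energy, B3LYP-D3(BJ)/def2-SVP, the gas phase, with a barrier measured from the complex of the two partners. Bond orders are Wiberg bond orders in the IAO basis.

The pairs to look at are N2-C7 and N9-N3: 2% into the stretch of the path in which the bonds change, the electronic energy at B3LYP-D3(BJ)/def2-SVP in the gas phase stands at 14.0 kcal/mol above the complex of the two partners; N2-C7 is 2.26 Å long (bond order 0.11), N9-N3 is 2.73 Å long (0.01).

Where does the transition state lie? The transition state is reached at 42% of the stretch of the path in which the bonds change.

And how high is it? The calculation arrives at a barrier that comes to 25.8 kcal/mol in electronic energy above the complex of the two partners at B3LYP-D3(BJ)/def2-SVP in the gas phase. Beside it stands a barrier that comes to 27.4 kcal/mol in electronic energy above the complex of the two partners at ωB97M-V/def2-TZVP//B3LYP-D3(BJ)/def2-SVP in the gas phase.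

Is this transition state early or late? Early or late is judged here by the bond orders: on average the two forming bonds have come 32% of their way at the transition state (early under 40%, late over 60%), which makes it early; the place on the way, in per cent of the stretch, is a second measure. Along the path the bonds change in one stage.

Look again at N2-C7 and N9-N3: 76% into the stretch of the path in which the bonds change, the electronic energy at B3LYP-D3(BJ)/def2-SVP in the gas phase stands at 8.4 kcal/mol above the complex of the two partners; N2-C7 is 1.50 Å long (bond order 0.90), N9-N3 is 1.81 Å long (0.76).

Note that at 76% of that stretch the path is not yet at its end: the energy there lies 28.9 kcal/mol above the minimum at the product end of the path. The calculation gives a reaction energy of -20.5 kcal/mol in electronic energy between the minima at the two ends of the path at B3LYP-D3(BJ)/def2-SVP in the gas phase.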